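We begin at the reactant end of the path, before any bond has started to change, and the step as drawn is `COC(=O)[N-:3]/[N+:2](C)=[N:7]/C.c1cc([C:9]#[CH:4])co1>>COC(=O)[N:3]1[N:2](C)[N:7](C)[CH:4]=[C:9]1c1ccoc1`. As drawn, from left to right, this step is a 1,3-dipolar cycloaddition of an azimine to an alkyne.

What do you have in front of you at this end? Two molecules. The azimine `C/[N:7]=[N+:2](\C)[N-:3]C(=O)OC` is an open chain of three nitrogen atoms, N3, N2 and N7. Its formal charges sit on two of them: the minus on N3 and the plus on the central atom, N2. N2 is joined to N7 by a double bond and to N3 by a single bond. The alkyne `[CH:4]#[C:9]c1ccoc1` holds its triple bond between C4 and C9.

And what does each reacting atom carry? N3 bears a methyl ester group, attached through the carbonyl carbon. N2 bears a methyl group, and so does N7. On the alkyne, C4 is the end that carries a hydrogen. C9 bears the furan ring, attached through a ring carbon that is not bonded to the ring oxygen.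

Now read across to the product, `COC(=O)[N:3]1[C:9](c2ccoc2)=[CH:4][N:7](C)[N:2]1C`. Which nitrogen reaches which alkyne carbon? N7 binds the hydrogen-bearing C4, and N3 binds the furan-bearing C9. So N7-C4 forms and N3-C9 forms: two new bonds, one from each end of the nitrogen chain. The chain and the two alkyne carbons close a ring of five atoms, in the order N3, N2, N7, C4, C9. What happens to the multiple bonds of the reactants? N7-N2 drops to a single bond, and the triple bond C4-C9 becomes the double bond of the new ring. No bond breaks outright, and the product is drawn with no formal charges.

Look at the neighbours in the product. The ester-bearing N3 is bonded to the furan-bearing C9, the two methyl-bearing nitrogens N2 and N7 are bonded to each other, and C4 keeps its hydrogen. At the saddle point, N3, N2, N7, C4 and C9 are the reacting atoms, and they form a ring of five atoms.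

Energies are electronic, at B3LYP-D3(BJ)/def2-SVP in the gas phase, counted from the complex of the two partners; how far a bond has come means the share made of its change in Wiberg bond order between the path's two ends. 15.0 kcal/mol is the barrier, -46.6 kcal/mol the reaction energy. The saddle point in numbers: N7-C4 2.04 Å (bond order 0.38) and N3-C9 2.31 Å (bond order 0.25). At the saddle point the two forming bonds have come 29% of their way on the mean; its class, 158 steps computed alike, has a median of 30%, with eight of ten from 28% to 32%: this step lies at the lower edge of that span, within a point of its end. Up to a reaction energy of -51.5 kcal/mol, their median, these steps make up the more downhill half, with saddle points at a median of 29%; the other half at 30%: within a point of each other: in this class the two halves do not part; this step is of the less downhill half. Beside two other classes computed alike, from the most downhill on, each with its median reaction energy and the median of how far the bonds have come at its saddle points: this step's own class, 158 steps: -51.5 kcal/mol, 30%; 251 steps of the kind a [2+2] cycloaddition of two ketenes to a 4-alkylidene beta-lactone (the diketene type): -30.8 kcal/mol, 33%; 409 steps of the kind a retro-hetero-Diels-Alder loss of carbon dioxide from a 3,6-dihydro-2-pyranone to a diene: -0.4 kcal/mol, 53%. In this step's class the bonds have come within 2 points of the class's median in eight of ten or more of the steps: so much to allow for on a next step of the class.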